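The furan `CC[c:3]1[cH:9][cH:5][cH:7]o1` carries an ethyl group on C3, and C7, the ring carbon on the other side of the oxygen, bears a hydrogen. The aldehyde partner is `[O:6]=[CH:1]c1ccccc1Cl` in the 2-chlorophenyl member and `[O:6]=[CH:1]C(F)F` in the difluoromethyl member. The group that varies stands directly on C1, the carbonyl carbon, an atom that gains a bond. The reaction of the 2-chlorophenyl member, as drawn, is `CC[c:3]1o[cH:7][cH:5][cH:9]1.Clc1ccccc1[CH:1]=[O:6]>>CC[C@:3]12O[C@H:7]([CH:5]=[CH:9]1)[O:6][C@H:1]2c1ccccc1Cl`. Two bonds form: C3-C1 joins the furan to the carbonyl carbon, and C7-O6 joins the furan to the carbonyl oxygen. The furan oxygen then bridges C3 and C7.

What should this one change do? The forecaster reasoned that the difluoromethyl group would pull density from the carbonyl and strengthen its interaction with the furan. It reasoned that this saturated group would have no conjugation to lose when C1 becomes tetrahedral. The 2-chlorophenyl group was expected to be conjugated with the carbonyl in the free aldehyde, and that conjugation would be sacrificed at the transition state. The forecaster thought the ortho chlorine would add a further penalty close to the new C3-C1 bond. The forecaster concluded that the difluoromethyl member would have the lower barrier. It guessed how wide the gap would be.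

The setting, unless another is named: electronic energy, ωB97M-V/def2-TZVP//B3LYP-D3(BJ)/def2-SVP, the gas phase, with a barrier measured from the separated molecules. The blind forecast that the difluoromethyl member would have the lower barrier holds: the barrier in electronic energy above the separated molecules at ωB97M-V/def2-TZVP//B3LYP-D3(BJ)/def2-SVP in the gas phase for the 2-chlorophenyl member, 22.2 kcal/mol, is higher than that for the difluoromethyl member, 18.6 kcal/mol. On the size of the gap, the blind forecast of 5.0 kcal/mol for the gap by which the difluoromethyl member would lie below the other, both barriers taken in electronic energy above the separated molecules at ωB97M-V/def2-TZVP//B3LYP-D3(BJ)/def2-SVP in the gas phase, came out 1.4 kcal/mol too large, which counts as a hit. Going from the 2-chlorophenyl member to the difluoromethyl member, the barrier in electronic energy above the separated molecules at ωB97M-V/def2-TZVP//B3LYP-D3(BJ)/def2-SVP in the gas phase of the difluoromethyl member lies 3.6 kcal/mol below that of the 2-chlorophenyl member.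

What do the two transition states look like? Each is exo, with the reacting atoms in a ring of six atoms. Bond orders are Wiberg bond orders in the IAO basis and charges are IAO charges, at B3LYP-D3(BJ)/def2-SVP.

The group sits on C1, and the bond to ask about next is C3-C1, then C7-O6 at the carbonyl oxygen. How far have these two bonds come, and what charges do their atoms carry? The two members are about the same in the mean share of their change in bond order that the two forming bonds have made, the charge on C3, the charge on C7, the charge on C1 and the charge on O6, all at the transition state.

How evenly do the two bonds change? The synchronicity at the transition state of the 2-chlorophenyl member, 0.92, is larger than that at the transition state of the difluoromethyl member, 0.81. Where along the path does each saddle point stand? The transition state is central in both members.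

Where does the step end? The products are `CC[C@]12C=C[C@H](O[C@H]1c1ccccc1Cl)O2` and `CC[C@]12C=C[C@H](O[C@H]1C(F)F)O2`, and the reaction energy in electronic energy between the separate, relaxed molecules of the two sides at ωB97M-V/def2-TZVP//B3LYP-D3(BJ)/def2-SVP in the gas phase for the difluoromethyl member, -5.5 kcal/mol, is lower than that for the 2-chlorophenyl member, 0.4 kcal/mol.

How far does the effect hang on the method? The barrier in electronic energy above the separated molecules at B3LYP-D3(BJ)/def2-SVP in the gas phase for the 2-chlorophenyl member, 21.4 kcal/mol, is higher than that for the difluoromethyl member, 16.1 kcal/mol.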